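`[CH:2]#[N+:9][S-:4].c1coc([CH:6]=[O:5])n1`

One position varies in this series, the group on C2, and four groups are tried there: hydrogen, methyl, difluoromethyl and trifluoromethyl. The aldehyde partner stays the same throughout. The hydrogen member starts from `C#[N+][S-]` and `O=Cc1ncco1`, and its reaction is drawn as `[CH:2]#[N+:9][S-:4].c1coc([CH:6]=[O:5])n1>>c1coc([C@@H:6]2[S:4][N:9]=[CH:2][O:5]2)n1`. The three other members bring `CC#[N+][S-]` for methyl, `FC(F)C#[N+][S-]` for difluoromethyl and `FC(F)(F)C#[N+][S-]` for trifluoromethyl.

All four share the same bond changes. C2-O5 forms and S4-C6 forms, and O5-C6 drops to a single bond. C2-N9, drawn triple in the reactant, is drawn double in the product. Each product holds a new five-membered ring of two carbons, one nitrogen, one sulfur and one oxygen, as `C1=NS[C@@H](c2ncco2)O1` shows for the hydrogen member.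

The varied group sits directly on C2, the atom that takes up O5. C2 is bonded to N9 and N9 to S4, which places the group at the opposite end of that three-atom unit from S4. C6, the aldehyde carbon, carries the same ring of three carbons, one nitrogen and one oxygen in all four members. As drawn, the members fall into three groups. In the hydrogen member a hydrogen atom stands on C2. In the methyl member a carbon with three hydrogens stands there. The difluoromethyl and trifluoromethyl members also attach a carbon to C2, and that carbon bears two fluorines and one hydrogen in the first case, three fluorines in the second.

How high is the barrier for each group, and which other quantity changes along with it? Unless something else is named, an energy here is an electronic energy at ωB97M-V/def2-TZVP on geometries from B3LYP-D3(BJ)/def2-SVP in the gas phase and a barrier is counted from the separated molecules. In the calculation the four members line up, in rising order of the barrier in electronic energy above the separated molecules at ωB97M-V/def2-TZVP//B3LYP-D3(BJ)/def2-SVP in the gas phase: the methyl member, 0.9 kcal/mol; the difluoromethyl member, 2.0 kcal/mol, and the trifluoromethyl member, 2.8 kcal/mol, about the same; the hydrogen member, 4.5 kcal/mol. Across them lies a range of 3.6 kcal/mol between the lowest and the highest value of the barrier in electronic energy above the separated molecules at ωB97M-V/def2-TZVP//B3LYP-D3(BJ)/def2-SVP in the gas phase in the series.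

Where on the path do the saddle points stand? By bond order is meant the Wiberg bond order in the IAO basis, by charge the IAO charge, at B3LYP-D3(BJ)/def2-SVP. Along the path, the transition state is early in all four members. How do the two new bonds stand relative to each other in these structures? S4-C6 and C2-O5 are about equally far along at the transition state of the hydrogen member. S4-C6 and C2-O5 are about equally far along at the transition state of the difluoromethyl member, and C2-O5 and S4-C6 are about equally far along at the transition state of the trifluoromethyl member.

Now the distances, one bond at a time. In rising order of the length of S4-C6 at the transition state: the methyl member, 2.57 Å; the difluoromethyl member, 2.68 Å, and the hydrogen member, 2.68 Å, about the same; the trifluoromethyl member, 2.76 Å. For the other new bond the optimised structures have a C2-O5 distance of 1.93 Å at the transition state of the hydrogen member and a C2-O5 distance of 1.93 Å at the transition state of the methyl member. Beside them stand a C2-O5 distance of 1.91 Å at the transition state of the difluoromethyl member and a C2-O5 distance of 1.92 Å at the transition state of the trifluoromethyl member.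

The next quantity belongs to the whole reaction. The hydrogen member comes out with a reaction energy of -41.9 kcal/mol in electronic energy between the separate, relaxed molecules of the two sides at ωB97M-V/def2-TZVP//B3LYP-D3(BJ)/def2-SVP in the gas phase for the hydrogen member. The methyl member has a reaction energy of -40.8 kcal/mol in electronic energy between the separate, relaxed molecules of the two sides at ωB97M-V/def2-TZVP//B3LYP-D3(BJ)/def2-SVP in the gas phase for the methyl member. Computed for the difluoromethyl member is a reaction energy of -46.1 kcal/mol in electronic energy between the separate, relaxed molecules of the two sides at ωB97M-V/def2-TZVP//B3LYP-D3(BJ)/def2-SVP in the gas phase for the difluoromethyl member. The trifluoromethyl member closes its ring with a reaction energy of -47.1 kcal/mol in electronic energy between the separate, relaxed molecules of the two sides at ωB97M-V/def2-TZVP//B3LYP-D3(BJ)/def2-SVP in the gas phase for the trifluoromethyl member. Does the reaction energy go along with the barrier here?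

Among the four members, in three of the five pairs that differ in both, the lower barrier in electronic energy above the separated molecules at ωB97M-V/def2-TZVP//B3LYP-D3(BJ)/def2-SVP in the gas phase goes with the higher reaction energy between the separate, relaxed molecules of the two sides, in the other two with the lower: the two do not go one way together.

Now the charges at the saddle point, starting from the sulfur end of the unit. The structures carry a charge of 0.00 e on S4 at the transition state of the hydrogen member and a charge of -0.01 e on S4 at the transition state of the methyl member. Next come a charge of 0.03 e on S4 at the transition state of the difluoromethyl member and a charge of 0.02 e on S4 at the transition state of the trifluoromethyl member. Does the charge on S4 go along with the barrier here?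

Among the four members, in two of the three pairs that differ in both, the lower barrier in electronic energy above the separated molecules at ωB97M-V/def2-TZVP//B3LYP-D3(BJ)/def2-SVP in the gas phase goes with the more negative charge on S4 at the transition state, in the other one with the more positive: the two do not go one way together; in two further pairs the barrier differs though that charge does not.

The other end of the unit is C2, the atom that bears the varied group. In rising order of the charge on C2 at the transition state: the hydrogen member, 0.08 e; the trifluoromethyl member, 0.16 e; the difluoromethyl member, 0.19 e; the methyl member, 0.27 e. Does the charge on C2 go along with the barrier here?

Among the four members, in every pair that differs in both, the lower barrier in electronic energy above the separated molecules at ωB97M-V/def2-TZVP//B3LYP-D3(BJ)/def2-SVP in the gas phase goes with the more positive charge on C2 at the transition state.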